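In the reaction `N[NH:8][C:3](=O)[CH:7](N)O>>N[CH2:7]O.N[N:8]=[C:3]=O`, the nitrogen N8 bears an amino group and the hydrogen H8, the neighbouring carbon C3 bears a carbonyl oxygen, and C7 bears an amino group, a hydroxyl group and one hydrogen of its own. Steps of two public data sets, computed anew, with the same pattern of forming, breaking and order-changing bonds between the same elements make up its class. The reactant is a hydrazide of a two-carbon acid: N8 is the acylated nitrogen of the hydrazine unit, C3 is the carbonyl carbon, and C7 is the carbon next to the carbonyl, which holds two heteroatoms, one nitrogen and one oxygen. The drawn structure is an open chain, and no atom in any of the three structures carries a formal charge. In this step one molecule splits into two. The hydrogen H8 passes from N8 to C7: C7-H8 forms and N8-H8 breaks. C7-C3, the one carbon-carbon bond of the reactant, also breaks, and this is the bond that parts the two products. N8-C3 rises to a double bond. At the saddle point the reacting atoms C7, H8, N8 and C3 form a ring of four atoms. The amino and hydroxyl groups on C7, the amino group on N8 and the oxygen on C3 take part in none of these bond changes. One product is aminomethanol, `N[CH2:7]O`, whose C7 now carries two hydrogens. The other is an isocyanate, `N[N:8]=[C:3]=O`, in which C3 bears double bonds to N8 and to oxygen, and N8 bears the amino group as its one substituent. Both barriers are electronic energies in the gas phase, counted from the minimum at the reactant end of the path, on geometries from B3LYP-D3(BJ)/def2-SVP. -0.1 kcal/mol: by so much this step's barrier moves from M06-2X/def2-TZVP, 93.9 kcal/mol, to ωB97M-V/def2-TZVP, 93.8 kcal/mol. That move has a median of -0.5 kcal/mol in its class (175 steps computed alike) and runs from -2.0 kcal/mol to +0.7 kcal/mol in eight of ten: this step lies inside that span. The class's median move, -0.5 kcal/mol, is small: what counts on a next step of this class computed alike is the allowance: the barrier at M06-2X/def2-TZVP with the median added came within 1.5 kcal/mol of the barrier at ωB97M-V/def2-TZVP in eight of ten or more of these steps. For this step too the sum came within the allowance: 93.4 kcal/mol, 0.4 kcal/mol from its barrier at ωB97M-V/def2-TZVP; with nothing added the two barriers lie 0.1 kcal/mol apart; this step is itself among the 175 steps counted.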